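`Cc1cn[c:3]([N:5]([CH3:2])[C:6]([CH2:1]CCOc2ccc(Cl)c(C)c2)=[O:4])s1` is case A. At its far end a phenyl ring bears chlorine and methyl, and an ether oxygen leads from that ring along a carbon chain to C1. C1 is bonded to the carbonyl carbon C6, which carries O4 and meets N5; N5 holds the methyl carbon C2 and C3 of a methylthiazole ring. The step, each time, is a turn around the carbon-nitrogen bond in an N-aryl amide. The side of O4 of case A is held by C3 at the outset and by C2 at the finish. The origin of both geometries and energies is OrbMol v2, which is a neural network potential. C6-N5 of case A goes from 1.38 Å at the outset to 1.45 Å at the top and to 1.38 Å at the finish. C3-N5 of case A turns as well on the way, and a turn about C6-C1 of case A comes with the motion.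

`O=C(O)c1[nH]c2cc(Cl)cc(Cl)c2[c:7]1[N:11]([C:9]([C:8](=O)O)=[O:10])[CH3:12]` is case B. Its walk starts at the carboxylic acid carbon C8, which is bonded to the carbonyl carbon C9. C9 bears O10 and meets N11, and N11 holds the methyl carbon C12 and the indole carbon C7. The ring carbon beside C7 carries a further carboxylic acid, and chlorine atoms sit on the benzene ring of the indole. The side of O10 of case B is held by C12 at the outset and by C7 at the finish. At the top C9-N11 of case B comes to 1.43 Å; it is 1.36 Å at the outset and 1.36 Å at the finish. C9-C8 of case B turns as well on the way, and a turn about N11-C7 of case B comes with the motion.

`Clc1cc[c:13]([N:14]([C:17](=[O:15])[c:16]2ccccc2)[CH3:18])cc1-c1nc2ncccc2o1` is case C. An oxazolopyridine ring system stands at one end, attached to a chlorinated phenyl ring that reaches N14 through C13. N14 also holds the methyl carbon C18 and the carbonyl carbon C17, which bears O15 and joins the plain phenyl ring at C16. The side of O15 of case C is held by C18 at the outset and by C13 at the finish. C17-N14 of case C moves from 1.38 Å through 1.45 Å at the top to 1.39 Å. A turn about C17-C16 of case C comes with the motion, and the group joined through N14-C13 of case C turns as well.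

These molecules differ in more than the groups next to the axis. Thiazole, indole and chlorinated phenyl stand on the nitrogen atoms, while a carbon chain, a carboxylic acid and a phenyl ring stand on the carbonyl carbons. The potential was built to copy ωB97M-V in def2-TZVPD. How do the barriers rank? Numbers mean gas-phase electronic energy, counted from the starting form. The calculation returns a barrier of 17.1 kcal/mol for case A. A single starting conformer stands behind each barrier. The step of case A ends 3.1 kcal/mol above its start. The next search yields a barrier of 22.4 kcal/mol for case B. The step of case B ends 2.5 kcal/mol above its start. The last profile contains a climb of 10.5 kcal/mol to the saddle point for case C. Each molecule has one located transition state here, and others may exist. The end of case C lies 3.3 kcal/mol above the start. The barriers rise in the order case C, case A, case B.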